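Question: in `[O:4]=[CH:5][NH2:1].C1C[CH2:10][CH2:3][NH:2]1>>C(C[CH2:10][CH:5]([OH:4])[NH2:1])[N:2]=[CH2:3]`, is the ring methylene carbon that changes its carbon partner most negative at the transition state, of the three places on the path?

Answer. The partners are formamide, `[O:4]=[CH:5][NH2:1]`, and the five-membered cyclic amine pyrrolidine, `C1C[CH2:10][CH2:3][NH:2]1`; the product `C(C[CH2:10][CH:5]([OH:4])[NH2:1])[N:2]=[CH2:3]` is an open chain with an imine end and a carbon that bears a hydroxyl and an amino group. C5-C10 and O4-H2 form; C10-C3 and N2-H2 break. In the calculation at the reactant end of the path the two partners lie side by side in one complex.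

Reactant end of the path, transition state, product end: in that order, the named atoms' IAO charges, at B3LYP-D3(BJ)/def2-SVP, in e: C10 -0.26, -0.42, -0.25; C3 -0.14, -0.06, -0.08; N2 -0.40, -0.21, -0.24; H2 0.25, 0.29, 0.32; O4 -0.49, -0.57, -0.56; C5 0.31, 0.27, 0.21; N1 -0.48, -0.56, -0.58. C10 is the ring methylene carbon that leaves its neighbour C3 and bonds to the formyl carbon C5, and of the three places it is at the transition state that C10 is most negative: by 0.16 e against the reactant end of the path, by 0.17 e against the product end. N2 is the ring nitrogen, bonded to H2 and to C3 in the amine as drawn, and on the way to the transition state N2 has become more positive by 0.19 e: the largest such shift among the named atoms.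

Once more in the order reactant end of the path, transition state, product end, the bonds that change have these Wiberg orders (IAO basis, at B3LYP-D3(BJ)/def2-SVP): C5-C10 0.00, 0.47, 0.97; O4-H2 0.04, 0.17, 0.78; C10-C3 0.99, 0.24, 0.00; N2-H2 0.87, 0.71, 0.09; C3-N2 1.01, 1.58, 1.98; C5-O4 1.69, 1.44, 1.00; C5-N1 1.31, 1.03, 0.99. C10-C3 is the ring bond next to nitrogen, and O4-H2 joins the carbonyl oxygen to the amine hydrogen; of the bonds that form or break, C10-C3, which breaks, has come furthest at the transition state, 76% of its change in bond order, and O4-H2, which forms, least, 17%. In the mode that belongs to the single imaginary frequency of 560i cm-1 at the transition state, O4-H2 has the largest share of the stretching of the four forming and breaking bonds: 48%. The Wiberg orders of an atom's own changing bonds, summed at the reactant end of the path, then at the transition state, then at the product end: C10 (C5-C10 and C10-C3): 0.99, 0.71, 0.97, with its lowest value at the transition state; N2 (N2-H2 and C3-N2): 1.88, 2.29, 2.07, with its highest value at the transition state. Lowest at the transition state, by 0.10 or more against both ends, in 95, neither lowest nor highest by that much in 5, highest in 0: that is how the sum of the orders of an atom's changing bonds stands in every 100 named atoms, in the steps computed for this set as this one was, that have two or more such bonds and are more negative at the transition state than at either end of the path; C10 is among the 95 with the lowest sum at the transition state. For the opening of the amine ring onto the formyl group the calculation gives a barrier of 77.3 kcal/mol in electronic energy above the separated molecules at ωB97M-V/def2-TZVP//B3LYP-D3(BJ)/def2-SVP in the gas phase.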